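Across this step every bond stays in place, every ring keeps its members, and the drawing of the start serves equally for the end. The two molecules are `Cc1ccc[c:8](-[c:3]2nn3[c:7]([c:5]2-[c:4]2[c:1]4cccc(F)c4nc[cH:6]2)CCC3)n1`, case A, and `Cc1noc(C)c1-c1cc2[nH]c(=O)[nH:11][c:15]2[c:17](-[c:13]2[c:10]3[cH:18]ccnc3cc[c:12]2[CH3:9])[cH:16]1`, case B. In each the step is a biaryl-type turn through the plane. In both, the moving bond joins two aromatic ring carbons, and one end of it, C4 or C13, belongs to a quinoline. Here the cases diverge: C4 lies in the nitrogen-bearing ring of that quinoline, and C13 lies in its carbocyclic ring. At the other end, C5 sits in a five-membered ring with two adjacent nitrogens, itself fused to a second five-membered ring, whereas C17 sits in a benzene ring fused to a five-membered cyclic urea. The axis of case A thereby links a five-membered ring to a six-membered ring, and that of case B links two six-membered rings. The source of both energies and geometries is the neural network potential OrbMol v2. Next to the axis of case A, C7 belongs to a fused ring, C3 bears an aryl ring, C6 bears a hydrogen and C1 belongs to a fused ring. In the flat form of case A C3 lines up with C6, and C7 with C1. The twist about C5-C4 of case A moves from about 65° through 8° in the transition structure to about 55°, and C8-C3 of case A turns as well on the way. Where C3 of case A passes C6, C8···H6 closes to 2.21 Å at the saddle. The potential was fitted to ωB97M-V/def2-TZVPD. Next to the axis of case B, C15 belongs to a fused ring, C16 bears a hydrogen, C12 bears a methyl group and C10 belongs to a fused ring. In the flat form of case B C12 lines up with C16, and C10 with C15. The twist of one ring against the other of case B moves from about 70° through 19° in the transition structure to about 70°, and the torsion angle C12-C13-C17-C15 of case B measures 168° at the saddle. Where C12 of case B passes C16, the nearest approach is H9···H16 at 2.05 Å, and where C10 of case B passes C15, the nearest approach is H18···H11 at 1.82 Å. At the start C13-C17 of case B is 1.49 Å, at the transition state 1.51 Å, at the end 1.49 Å, and the angle C13-C17-C15 of case B moves from 121° through 131° at the transition state to 121°. The scale is gas-phase electronic energy, from the starting minimum. The step takes a climb of 14.7 kcal/mol to the saddle point for case A and has a saddle point 29.1 kcal/mol above the start for case B. A single starting conformer stands behind each barrier. The end of case A lies 2.7 kcal/mol above the start. A single saddle point was located per molecule, and more may exist. The end minus the start of case B comes to 0.1 kcal/mol, and the two count as level. These molecules differ in more than the groups next to the axis. Case A carries a fluorine on the benzene ring of its quinoline and a methyl-bearing pyridine ring on C3, while case B carries a dimethyl-substituted isoxazole on the benzene ring of its cyclic urea. The barrier of case B is 14.4 kcal/mol higher than that of case A.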